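Start with the drawing and trust nothing else yet: `F[C:8]F.COC(=O)[C:5]1=[CH:3]CCC1=O>>COC(=O)[C@@:5]12C(=O)CC[C@@H:3]1[C:8]2(F)F`. C8 carries two fluorine atoms and nothing else. C5 and C3 are joined by the double bond of a five-membered ring. C5 carries the ester group and stands next to the ring ketone carbon. C3 carries one hydrogen and stands next to a ring methylene group. The two alkene carbons therefore differ in what they carry.

The step drawn here, read from left to right, is an addition of a singlet carbene to an alkene (cyclopropanation).

Partner A is `F[C:8]F`, which bears C8, and partner B is `COC(=O)[C:5]1=[CH:3]CCC1=O`, which bears C3 and C5. The drawing demands two new bonds, C8-C5 and C8-C3, and C5-C3 drops to a single bond. No bond is drawn as breaking.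

What remains unknown? Does an intermediate stand between the two bond formations? In what order do the two bonds change? How high is the barrier, and where does the step end?

The saddle point comes first, and the optimised structure there has C8-C5 at 2.61 Å and C8-C3 at 2.06 Å at the transition state. The product carries C8-C5 measuring 1.51 Å at the product end of the path and C8-C3 measuring 1.47 Å. Lengths call for a second measure: charges are IAO charges and bond orders are Wiberg bond orders in the IAO basis, at B3LYP-D3(BJ)/def2-SVP. What does that measure give at the saddle point? The calculation finds a bond order of 0.23 for C8-C5 at the transition state and a bond order of 0.39 for C8-C3. The ring double bond shows a bond order of 1.42 for C5-C3. C8-C5 has covered 25% of the way to its product bond order, and C8-C3 has covered 38% of the way to its product bond order. On average the two forming bonds stand at 31% of their change in bond order, and this is an early transition state.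

Is there an intermediate on the way? Along the path the bonds change in one stage. And the order of the two new bonds? Along the path C8-C3 changes before C8-C5.

Has either partner handed electrons to the other by this point? The saddle point has a net charge of 0.01 e on partner A at the transition state and a net charge of -0.01 e on partner B at the transition state.

Energies need a convention before they mean anything: the level is ωB97M-V/def2-TZVP//B3LYP-D3(BJ)/def2-SVP in the gas phase, the energies are given in enthalpy and a barrier is counted from the separated molecules, unless something else is named. What does it cost to bend each partner into shape? The electronic distortion energy of partner A at B3LYP-D3(BJ)/def2-SVP in the gas phase, 0.3 kcal/mol, is smaller than that of partner B, 4.9 kcal/mol. Against that cost stands an electronic interaction energy of -5.3 kcal/mol between the two distorted partners at the transition state at B3LYP-D3(BJ)/def2-SVP in the gas phase.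

How high, then, is the step? The calculation gives a barrier that comes to 8.5 kcal/mol above the separated molecules, in enthalpy at ωB97M-V/def2-TZVP//B3LYP-D3(BJ)/def2-SVP in the gas phase. And where does it end? The two sides of the drawn reaction are separated by a reaction energy of -41.8 kcal/mol between the separate, relaxed molecules of the two sides, in enthalpy at ωB97M-V/def2-TZVP//B3LYP-D3(BJ)/def2-SVP in the gas phase.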